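In `CC/[CH:4]=[N+:3](/C)[O-:5].C[Se][CH:1]=[CH2:2]>>CC[C@@H:4]1[N:3](C)[O:5][CH2:2][C@@H:1]1[Se]C` the two bonds to make are C4-C1 and O5-C2. Nothing drawn has to break outright, but C4-N3 drops to a single bond and C1-C2 drops to a single bond. Look at what each partner brings. C4 carries the ethyl group and one hydrogen, N3 carries a methyl group and is joined to O5, C1 carries the methylseleno group, and C2 is the plain methylene end of the alkene. Join C4 to C1 and O5 to C2, and the product has a ring of five atoms: C4, N3, O5, C2 and C1. The methylseleno group ends up on the ring carbon next to the one with the ethyl group.

As drawn, from left to right, this step is a 1,3-dipolar cycloaddition of a nitrone to an alkene.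

The saddle point and the minima on both sides were optimised at B3LYP-D3(BJ)/def2-SVP in gas phase. At the saddle point the reacting atoms C4, N3, O5, C2 and C1 form a ring, and the shape is exo, with methylseleno as the reference group. Two things are open for anyone planning around this step. How high is the barrier, and what does the reaction energy come to? And how far do those numbers differ when other levels are run as single points on the same structures?

Unless something else is named, barriers are counted from the separated molecules and given in electronic energy, in the gas phase, at B3LYP-D3(BJ)/def2-SVP.

For this step the calculation finds a barrier that comes to 13.3 kcal/mol in electronic energy above the separated molecules at B3LYP-D3(BJ)/def2-SVP in the gas phase. Across the whole step it shows a -25.6 kcal/mol reaction energy in electronic energy between the separate, relaxed molecules of the two sides at B3LYP-D3(BJ)/def2-SVP in the gas phase.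

Start by keeping the functional and changing the basis set. The saddle point now has a barrier that comes to 18.4 kcal/mol in electronic energy above the separated molecules at B3LYP-D3(BJ)/def2-TZVP//B3LYP-D3(BJ)/def2-SVP in the gas phase. The two sides of the reaction are separated by a -18.8 kcal/mol reaction energy in electronic energy between the separate, relaxed molecules of the two sides at B3LYP-D3(BJ)/def2-TZVP//B3LYP-D3(BJ)/def2-SVP in the gas phase. From B3LYP-D3(BJ)/def2-SVP to B3LYP-D3(BJ)/def2-TZVP//B3LYP-D3(BJ)/def2-SVP the barrier, counted from the separated molecules, rises by 5.1 kcal/mol; both barriers are in electronic energy in the gas phase.

Now change the functional and the basis set at once, still on the same structures. This single point yields a barrier that comes to 14.9 kcal/mol in electronic energy above the separated molecules at M06-2X/6-31G(d)//B3LYP-D3(BJ)/def2-SVP in the gas phase. For the whole step it yields a -35.8 kcal/mol reaction energy in electronic energy between the separate, relaxed molecules of the two sides at M06-2X/6-31G(d)//B3LYP-D3(BJ)/def2-SVP in the gas phase. From B3LYP-D3(BJ)/def2-SVP to M06-2X/6-31G(d)//B3LYP-D3(BJ)/def2-SVP the barrier, counted from the separated molecules, rises by 1.6 kcal/mol; both barriers are in electronic energy in the gas phase. Outside that comparison, ωB97M-V/def2-TZVP, which benchmarks usually find more accurate, gives this step a barrier of 18.8 kcal/mol and a reaction energy of -29.3 kcal/mol on the same geometries.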